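Let us read the two molecules as we have drawn them on the board. The diene `Cl/[CH:8]=[CH:4]\[CH:5]=[CH2:9]` carries a chlorine on C8, one terminus of its four-carbon chain; the other terminus, C9, is a plain methylene end. The alkene `COC(=O)[CH:2]=[CH2:7]` carries a methyl ester group on C2, and C7 is its methylene end. In the product `COC(=O)[C@@H:2]1[CH2:9][CH:5]=[CH:4][C@@H:8](Cl)[CH2:7]1` a six-membered carbocycle has closed. C9-C2 forms and C8-C7 forms. C9-C5, C4-C8 and C2-C7 each drop to a single bond, and C5-C4 rises to a double bond. So the ester-bearing carbon ends up joined to the unsubstituted terminus of the diene, and the chlorine-bearing carbon to the methylene end of the alkene.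

At the saddle point the reacting atoms form a ring of six atoms, with the diene s-cis and the approach endo. The geometries, the saddle point's and those of the minima on both sides, come from B3LYP-D3(BJ)/def2-SVP in the gas phase; every other level we write down is a single point on them.

What is open for us? How high is the barrier at the geometry's own level? What do the other levels give for this same saddle point? How many kilocalories lie between one level's number and another's?

We need a convention before we write any energy: unless something else is named, an energy here is an electronic energy at B3LYP-D3(BJ)/def2-SVP in the gas phase, and a barrier is counted from the separated molecules. For the climb to the saddle point, on the geometries optimised at B3LYP-D3(BJ)/def2-SVP, the saddle point's and those of the minima on both sides, the barrier in electronic energy above the separated molecules in the gas phase comes to 15.2 kcal/mol at B3LYP-D3(BJ)/def2-SVP, 19.5 kcal/mol at M06-2X/6-311+G(d,p), 17.1 kcal/mol at PBE0-D3(BJ)/def2-TZVP, 22.4 kcal/mol at ωB97M-V/def2-TZVP and 24.2 kcal/mol at ωB97X-D/def2-TZVP.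

Now the reaction energies, beginning at the geometry's own level, where we find a -47.1 kcal/mol reaction energy in electronic energy between the separate, relaxed molecules of the two sides at B3LYP-D3(BJ)/def2-SVP in the gas phase. The next level on our list yields a -49.0 kcal/mol reaction energy in electronic energy between the separate, relaxed molecules of the two sides at M06-2X/6-311+G(d,p)//B3LYP-D3(BJ)/def2-SVP in the gas phase. Then comes a -50.7 kcal/mol reaction energy in electronic energy between the separate, relaxed molecules of the two sides at PBE0-D3(BJ)/def2-TZVP//B3LYP-D3(BJ)/def2-SVP in the gas phase. Next we write a -48.1 kcal/mol reaction energy in electronic energy between the separate, relaxed molecules of the two sides at ωB97M-V/def2-TZVP//B3LYP-D3(BJ)/def2-SVP in the gas phase, and beside it a -47.0 kcal/mol reaction energy in electronic energy between the separate, relaxed molecules of the two sides at ωB97X-D/def2-TZVP//B3LYP-D3(BJ)/def2-SVP in the gas phase.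

That leaves the shifts of the barrier, in the same order of levels. Set against B3LYP-D3(BJ)/def2-SVP, M06-2X/6-311+G(d,p)//B3LYP-D3(BJ)/def2-SVP raises the barrier, counted from the separated molecules, by 4.3 kcal/mol, both in electronic energy in the gas phase. Set against B3LYP-D3(BJ)/def2-SVP, PBE0-D3(BJ)/def2-TZVP//B3LYP-D3(BJ)/def2-SVP raises the barrier, counted from the separated molecules, by 1.9 kcal/mol, both in electronic energy in the gas phase. Set against B3LYP-D3(BJ)/def2-SVP, ωB97M-V/def2-TZVP//B3LYP-D3(BJ)/def2-SVP raises the barrier, counted from the separated molecules, by 7.2 kcal/mol, both in electronic energy in the gas phase. Set against B3LYP-D3(BJ)/def2-SVP, ωB97X-D/def2-TZVP//B3LYP-D3(BJ)/def2-SVP raises the barrier, counted from the separated molecules, by 9.0 kcal/mol, both in electronic energy in the gas phase.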